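What the forecaster had in hand was a drawing and the bonds that change, and it had no number from the calculation. Here is the step as drawn: `c1c[c:10]([O:2][CH2:7][CH:3]=[CH2:5])[cH:9][c:1](-c2ccoc2)c1>>C1=C[C:10](=[O:2])[C@@H:9]([CH2:5][CH:3]=[CH2:7])[C:1](c2ccoc2)=C1`. As drawn, from left to right, this step is a Claisen-type [3,3]-sigmatropic rearrangement of an allyl vinyl or allyl aryl ether, sulfide or amine.

Start with the connections. O2 joins the ring carbon C10 to the methylene carbon C7 of an allyl chain. C7 is bonded to C3, and C3 carries the terminal carbon C5 through a double bond. The ring carbon C9 stands between C10 and C1, it bears a hydrogen, and C1 carries the furan ring. In the step C9-C5 forms and O2-C7 breaks. C10-O2 rises to a double bond, C7-C3 rises to a double bond, and C3-C5 drops to a single bond. The allyl group ends up on C9 of a ring ketone.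

The forecaster reasoned that the ring would lose its aromatic character on the way, and that this would push the barrier up. The forecaster argued that the boat arrangement would add a cost over the chair, since the allyl fragment would lie eclipsed over the ring fragment. The forecaster assumed that the plain allyl group would give no electronic push at C5 or C7. The furan ring on C1 should help slightly as a donor and should also get in the way next to C9, and the forecaster judged that these two effects would roughly cancel. The forecaster inferred a figure for the barrier from these points. For the geometry, the forecaster expected O2-C7 to be well stretched at the transition state and expected C9-C5 to be the longer of the two. It reasoned that the boat would stretch C9-C5 a bit further, because the fragments would sit less snugly. The forecaster concluded that both bonds would lie between bonded and broken, and that the transition state would be central.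

Now to the calculation, and to energies first. The setting, unless another is named: free energy (low modes after Grimme, 1 M), B3LYP-D3(BJ)/def2-SVP, the gas phase, with a barrier measured from the reactant at its lowest located minimum. This step's numbers are for its boat transition state, which lies above the chair. The same optimised structures also carry three other energy readings. One of them is a barrier of 32.9 kcal/mol above the reactant at its lowest located minimum, in free energy (low modes after Grimme, 1 M) at B3LYP-D3(BJ)/def2-TZVP//B3LYP-D3(BJ)/def2-SVP in the gas phase. Another is a barrier of 41.7 kcal/mol above the reactant at its lowest located minimum, in free energy (low modes after Grimme, 1 M) at ωB97X-D/def2-TZVP//B3LYP-D3(BJ)/def2-SVP in the gas phase. The remaining one is a barrier of 44.3 kcal/mol above the reactant at its lowest located minimum, in free energy (low modes after Grimme, 1 M) at M06-2X/6-31G(d)//B3LYP-D3(BJ)/def2-SVP in the gas phase. For the setting named above, the calculation gives a barrier of 35.0 kcal/mol above the reactant at its lowest located minimum, in free energy (low modes after Grimme, 1 M) at B3LYP-D3(BJ)/def2-SVP in the gas phase. The blind forecast of 37.0 kcal/mol for the barrier in free energy (low modes after Grimme, 1 M) above the reactant at its lowest located minimum at B3LYP-D3(BJ)/def2-SVP in the gas phase turned out 2.0 kcal/mol too high, which counts as a hit. The far end of the step carries a reaction energy of 7.7 kcal/mol between the reactant and the product, each at its lowest located minimum, in free energy (low modes after Grimme, 1 M) at B3LYP-D3(BJ)/def2-SVP in the gas phase.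

Next come the two bonds that are drawn as changing. The product carries C9-C5 measuring 1.57 Å at the product end of the path, and the saddle point carries C9-C5 measuring 2.27 Å at the transition state. The forecast of 2.30 Å for C9-C5 turned out 0.03 Å too long, which counts as a hit. On the oxygen side, the reactant carries O2-C7 measuring 1.42 Å at the reactant end of the path, and the saddle point carries O2-C7 measuring 2.15 Å at the transition state. The forecast of 2.22 Å for O2-C7 turned out 0.07 Å too long, which counts as a hit.

How far has each bond come? The charges are IAO charges and the bond orders are of Wiberg's kind, in the IAO basis. The saddle point shows a C9-C5 bond order of 0.34 at the transition state and an O2-C7 bond order of 0.28. C9-C5 stands at 36% of its change in bond order, and O2-C7 stands at 71% of its change in bond order. On average the two forming and breaking bonds stand at 53% of their change in bond order. The blind forecast that the transition state would be central holds: the saddle point is central.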